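In `C[C:5](=[O:3])/[CH:4]=[CH:7]/Cl.C[C:2](C)=[CH:8]c1ccco1>>C[C:5]1=[CH:4][C@H:7](Cl)[C:2](C)(C)[C@H:8](c2ccco2)[O:3]1`, the bonds C7-C2 and O3-C8 have to be made; C5-O3, C7-C4 and C2-C8 each drop to a single bond, and C4-C5 rises to a double bond. As drawn, from left to right, this step is a hetero-Diels-Alder reaction of a heterodiene with an alkene. One molecule on the left side, `C[C:5](=[O:3])/[CH:4]=[CH:7]/Cl`, is a methyl ketone with its carbonyl group at C5 and O3. C5 is joined by a single bond to C4, and C4 is double-bonded to C7, which gives the chain of four atoms O3, C5, C4 and C7 that serves as the heterodiene, with O3 and C7 as its ends. A methyl group stands on C5. C7 carries a chlorine atom and a hydrogen atom, and as drawn the chlorine stands trans to C5 across C7-C4. The other molecule, `C[C:2](C)=[CH:8]c1ccco1`, is the alkene, with C2 and C8 as its double-bonded carbons. C2 carries two methyl groups. C8 carries a hydrogen atom and a furan ring, attached through the ring carbon next to the furan oxygen. The right side holds one molecule, `C[C:5]1=[CH:4][C@H:7](Cl)[C:2](C)(C)[C@H:8](c2ccco2)[O:3]1`, a cyclic enol ether whose six-membered ring runs through O3, C5, C4, C7, C2 and C8. C7 and C8, alkene carbons on the left side, are stereocentres on the right side, and each is drawn with a defined configuration. A single level serves throughout, B3LYP-D3(BJ)/def2-SVP in the gas phase, for geometries and harmonic frequencies too; both reaction energies are taken between the separate, relaxed molecules of the two sides, the reactant side's energy being taken off the product side's; in this class two molecules become one. A correction of +4.8 kcal/mol leads from this step's reaction energy of -24.9 kcal/mol in electronic energy to -20.1 kcal/mol with zero-point energy. The correction is a change in zero-point energy, the energy that every vibration keeps even at absolute zero: two molecules end as one, so free motion has turned into further vibrations, and the product side holds more zero-point energy. Across all classes, over 22,029 computed steps in which two molecules become one (none larger than 28 non-hydrogen atoms), the corrections have their median at +4.5 kcal/mol; +3.4 kcal/mol to +5.6 kcal/mol holds four in five; so a step of no known class is estimated by its electronic reaction energy plus 4.5 kcal/mol, with 1.1 kcal/mol as the margin. That count is mostly of cycloadditions, though, and a whole class of any kind can lie outside its margin. Counting this class alone, 174 steps give a median correction of +5.3 kcal/mol, four in five between +4.9 kcal/mol and +6.0 kcal/mol; this step's own correction lies under that range. The finer rule puts the reaction energy with zero-point energy of a further step of the class at its electronic reaction energy plus 5.3 kcal/mol, margin 0.7 kcal/mol, as far as that range reaches from the median; such a margin covers the correction alone and says nothing of how accurate either reaction energy is. For this step the count of molecules alone leads to -20.4 kcal/mol, the calculation to -20.1 kcal/mol: a gap of 0.3 kcal/mol, inside the count's margin of 1.1 kcal/mol. With the class known, -24.9 kcal/mol plus 5.3 kcal/mol comes to -19.6 kcal/mol, which leaves 0.5 kcal/mol to the computed -20.1 kcal/mol, inside the class's margin of 0.7 kcal/mol; here the coarser rule comes nearer; a step beyond the end of the class's range that lies nearer the median can still lie inside the class's margin, which is that range's longer side.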